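`C=C[N:8]=[N+:2]=[N-:4].C[C:1](C)=[CH2:9]`

N8-C9 and N4-C1 are the two bonds to make, and both form in this one step: `C=C[N:8]=[N+:2]=[N-:4].C[C:1](C)=[CH2:9]>>C=C[N:8]1[N:2]=[N:4][C:1](C)(C)[CH2:9]1`. N8-C9 joins the substituted nitrogen of the chain to the methylene end of the carbon-carbon double bond, and N4-C1 joins the chain's terminal nitrogen to the carbon with the methyl groups. N8-N2 drops to a single bond, and C9-C1 drops to a single bond.

One molecule is vinyl azide, `C=C[N:8]=[N+:2]=[N-:4]`. It has a chain of three nitrogens, N8, N2 and N4, with a vinyl group on N8. As drawn, N2 carries the positive formal charge and N4 the negative one. N8 is the only nitrogen of the chain with a carbon attached. The vinyl group's own double bond lies outside the labelled atoms, and it is drawn unchanged in the product.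

The other molecule is isobutene, `C[C:1](C)=[CH2:9]`. Its two double-bonded carbons differ: C1 bears two methyl groups, and C9 is a methylene end with two hydrogens. The reacting atoms form a ring of five atoms at the transition state.

The product is `C=C[N:8]1[N:2]=[N:4][C:1](C)(C)[CH2:9]1`, a triazoline. Its five-membered ring runs from N8 to N2, on to N4, then to C1 and C9, and back to N8, with three nitrogens in a row and two carbons. Every atom of both molecules is in this ring or on it. The vinyl group stays on N8, which is now a ring nitrogen with no formal charge. Both methyl groups stay on C1, now a saturated ring carbon next to N4. C9 is a ring methylene between N8 and C1. The ring's one double bond is N2-N4, drawn double in vinyl azide as well.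

46 reactions that we have computed ourselves make up a card of this reaction's class: each, as drawn, a 1,3-dipolar cycloaddition of an azide to an alkene, each with a path that joins its two ends; all of them are computed here along the path that bonds the substituted carbon of the alkene to the terminal nitrogen of the azide, and pair an azide with a 1,1-disubstituted alkene. A barrier counts from the separated molecules; all energies are electronic, at ωB97M-V/def2-TZVP//B3LYP-D3(BJ)/def2-SVP in the gas phase. The card's barriers have a median of 19.2 kcal/mol; eight of ten lie between 15.7 kcal/mol and 22.0 kcal/mol. With each member left out in turn, the median of the others misses its barrier by 2.5 kcal/mol on the mean and comes within two kcal/mol for 33% of them. For this reaction the estimate, the median of the other members, is 19.2 kcal/mol. Its calculated barrier is 22.1 kcal/mol. Among the card's barriers this one lies at the upper edge of the span that holds eight of ten. The estimate is 2.9 kcal/mol too low; this miss is about as large as the card's mean error, 2.5 kcal/mol. At the saddle point, N8-C9 measures 2.02 Å to 2.18 Å in eight of ten of the card's reactions, 2.12 Å by the card's estimate and 2.17 Å in the calculation; N4-C1 measures 2.14 Å to 2.28 Å in eight of ten of the card's reactions, 2.19 Å by the card's estimate and 2.15 Å in the calculation. Judged by how far the bond changes have come, the transition state is early.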